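Question: how high is the barrier of the step `C1C[C:3](=[CH2:1])[C:9]1=[CH2:5].C/[N:4]=[CH:6]/C1CC1>>C[N:4]1[CH2:1][C:3]2=[C:9](CC2)[CH2:5][C@@H:6]1C1CC1`, and how much does that number differ from one level of theory to the next?

At the saddle point the reacting atoms form a ring of six atoms, C1, C3, C9, C5, C6 and N4, and the transition state is endo. The step drawn here, read from left to right, is a hetero-Diels-Alder reaction of a diene with a heterodienophile. In the diene, C1 and C5 are the methylene ends of two exocyclic double bonds on a four-membered ring, and C3 and C9 are neighbours in that ring. In the heterodienophile, N4 carries a methyl group and C6 a cyclopropyl group. Two bonds form: C5-C6 and C1-N4. C6-N4 drops to a single bond, C3-C9 rises to a double bond, and C5-C9 and C3-C1 each drop to a single bond. The product holds a new six-membered ring, which shares C3-C9 with the four-membered ring.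

The saddle point and the minima on both sides were optimised at B3LYP-D3(BJ)/def2-SVP, and every other level is a single point on those geometries. Three questions are open. What does going from the geometry's own level to each other level do to the barrier? How high is the barrier at each level? What reaction energy comes with each?

The level is B3LYP-D3(BJ)/def2-SVP in the gas phase, the energies are given in electronic energy and a barrier is counted from the separated molecules, unless something else is named. For the first of the three other levels, from B3LYP-D3(BJ)/def2-SVP to M06-2X/6-311+G(d,p)//B3LYP-D3(BJ)/def2-SVP the barrier, counted from the separated molecules, rises by 3.5 kcal/mol; both barriers are in electronic energy in the gas phase. Next comes another functional on the basis set of the geometry: from B3LYP-D3(BJ)/def2-SVP to ωB97X-D/def2-SVP//B3LYP-D3(BJ)/def2-SVP the barrier, counted from the separated molecules, rises by 3.1 kcal/mol; both barriers are in electronic energy in the gas phase. With that functional on the other basis set, from B3LYP-D3(BJ)/def2-SVP to ωB97X-D/def2-TZVP//B3LYP-D3(BJ)/def2-SVP the barrier, counted from the separated molecules, rises by 7.1 kcal/mol; both barriers are in electronic energy in the gas phase.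

As for the height itself, level after level on the same structures (the saddle point and the minima on both sides, from B3LYP-D3(BJ)/def2-SVP), the barrier in electronic energy above the separated molecules in the gas phase reads 22.1 kcal/mol at B3LYP-D3(BJ)/def2-SVP, 25.6 kcal/mol at M06-2X/6-311+G(d,p), 25.2 kcal/mol at ωB97X-D/def2-SVP and 29.2 kcal/mol at ωB97X-D/def2-TZVP.

Now the two sides of the step. The calculation gives a reaction energy of -26.9 kcal/mol in electronic energy between the separate, relaxed molecules of the two sides at B3LYP-D3(BJ)/def2-SVP in the gas phase. The single points on those minima give a reaction energy of -29.2 kcal/mol in electronic energy between the separate, relaxed molecules of the two sides at M06-2X/6-311+G(d,p)//B3LYP-D3(BJ)/def2-SVP in the gas phase. Next stands a reaction energy of -35.1 kcal/mol in electronic energy between the separate, relaxed molecules of the two sides at ωB97X-D/def2-SVP//B3LYP-D3(BJ)/def2-SVP in the gas phase. The final level gives a reaction energy of -27.3 kcal/mol in electronic energy between the separate, relaxed molecules of the two sides at ωB97X-D/def2-TZVP//B3LYP-D3(BJ)/def2-SVP in the gas phase.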